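The phenoxy member: `c1ccc(O[C@@H:6]([CH2:5][CH:3]=[CH2:9])[CH:4]=[CH2:7])cc1>>c1ccc(O/[CH:6]=[CH:4]\[CH2:7][CH2:9][CH:3]=[CH2:5])cc1`

The tert-butoxy member: `CC(C)(C)O[C@H:6]([CH2:5][CH:3]=[CH2:9])[CH:4]=[CH2:7]>>CC(C)(C)O/[CH:6]=[CH:4]\[CH2:7][CH2:9][CH:3]=[CH2:5]`

The pair shown is made of two reactions of a single class: from left to right as drawn, a Cope rearrangement each time.

Same in both reactions: the six labelled carbons and the set of bonds that change among them, so I note those once for the phenoxy member and the tert-butoxy member alike. Left-hand side: an open chain of six carbons in the order C7, C4, C6, C5, C3, C9, with a double bond at each end and an oxygen on C6. Right-hand side: again an open chain of six carbons, now in the order C6, C4, C7, C9, C3, C5, with a double bond at each end.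

Bonds first. C9-C7 forms, joining the two ends of the left-hand chain. C5-C6 breaks. C6-C4 rises to a double bond, and C3-C5 rises to a double bond. C4-C7 drops to a single bond, and C9-C3 drops to a single bond.

The one group that changes is the one bound to C6 through its oxygen: phenoxy in the phenoxy member, tert-butoxy in the tert-butoxy member. On the left-hand side it sits on C6, a stereocentre as drawn and one end of the bond that breaks. On the right-hand side it sits on C6 too, now a carbon of the new double bond. So on both sides the group stands directly on an atom whose bonds change.

Gas phase and electronic energy are common to the four reaction energies; both reaction energies are defined alike: the difference between the reactant and the product, each at its lowest located minimum, with the left-hand side subtracted; reactants and products keep the structures optimised at B3LYP-D3(BJ)/def2-SVP, at whichever level their energy is computed; lower means further towards the negative; at 1.0 kcal/mol or less apart, two reaction energies are too close to call.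

The phenoxy member's reaction energy at B3LYP/def2-SVP amounts to -3.1 kcal/mol, the tert-butoxy member's to -5.6 kcal/mol: a difference of 2.5 kcal/mol, and the tert-butoxy member lies lower.

Taken at B3LYP-D3(BJ)/def2-SVP, the reaction energy is -3.9 kcal/mol in the phenoxy member's case and -5.0 kcal/mol in the tert-butoxy member's; the difference comes to 1.1 kcal/mol, and the lower value belongs to the tert-butoxy member.

The difference, the tert-butoxy member's reaction energy less the phenoxy member's, is what a formal exchange would cost or give: the tert-butoxy member's reaction forwards together with the phenoxy member's backwards.

The shifts from B3LYP/def2-SVP to B3LYP-D3(BJ)/def2-SVP are -0.8 kcal/mol (the phenoxy member) and +0.6 kcal/mol (the tert-butoxy member): the difference goes from -2.5 kcal/mol to -1.1 kcal/mol, a change of 1.4 kcal/mol.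

From 192 reactions of this class 249 pairs were formed and counted: one reaction energy shifts by 1.2 kcal/mol and a pair's difference by 0.9 kcal/mol (median sizes); in eight pairs out of ten the difference changes by 1.7 kcal/mol at most; 201 pairs can be ranked at B3LYP/def2-SVP, and at B3LYP-D3(BJ)/def2-SVP the ranking is unchanged in 160, reversed in 2 and lost, as too close, in 39; that count includes this pair.

For one more pair from the class, take the difference as it stands at B3LYP/def2-SVP and use that value at B3LYP-D3(BJ)/def2-SVP: eight pairs out of ten stay within 1.7 kcal/mol; of the 201 ranked pairs the ranking survives in 160; the 0.9 kcal/mol of a difference compares with 1.2 kcal/mol for a reaction energy on its own: larger, though not double; the counts compare one setting with the other and give no verdict on either level.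

Held against that rule, this pair's difference changes by 1.4 kcal/mol, within the rule's 1.7 kcal/mol; and the tert-butoxy member keeps the lower reaction energy from B3LYP/def2-SVP to B3LYP-D3(BJ)/def2-SVP.

How often such an estimate holds was counted on some computed cases of the class; for further cases it may hold less often.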